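`[CuH:1]<-1<-2(<-[P](C)(C)c3c(cccc3)[P]1(C)C)<-[CH:4](=[CH2:2]2)C[C@@H]1O[C@H]2[C@@H](O[C@@H](OC2)c2ccccc2)[C@H](OC)[C@H]1OC`

Our organic partner is a terminal alkene held side-on on Cu1 through C4 and C2. C4 carries a methylene link to a six-membered oxygen ring with two methoxy groups, and that ring is fused to a six-membered acetal ring bearing a phenyl group. We put the step on the board: `[CuH:1]<-1<-2(<-[P](C)(C)c3c(cccc3)[P]1(C)C)<-[CH:4](=[CH2:2]2)C[C@@H]1O[C@H]2[C@@H](O[C@@H](OC2)c2ccccc2)[C@H](OC)[C@H]1OC>>[Cu:1]<-1(<-[P](C)(c2c([P]1(C)C)cccc2)C)[CH2:2][CH2:4]C[C@@H]1O[C@@H]2CO[C@@H](c3ccccc3)O[C@H]2[C@H](OC)[C@H]1OC`. The step is the shift of a hydride from copper to the inner carbon of a bound alkene. Reading the metal, we find H1 on Cu1 beside the alkene, and the ligands on Cu1 at the start include bis(dimethylphosphino)benzene. Both phosphorus atoms of that chelate stay on Cu1 from start to end. A neural network potential named OrbMol v2 provided the geometries and energies; the potential was trained to reproduce ωB97M-V/def2-TZVPD, and geometries and energies carry a correction from a small network, which learned at that level from related steps but from none that leave copper on the end carbon. By the drawing, C4-H1 forms while Cu1-H1 and Cu1-C4 break. In the product form Cu1 holds C2 as a terminal alkyl, and C4 has become a methylene carrying the former H1.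

Which end of the alkene takes H1? The drawing fixed the direction of addition, the calculation did not find it, and the direction with Cu1 on C4 is not part of this account. Is the alkene the first target of the hydride? Whether the hydride would take another group of the molecule first was not examined.

Now we follow H1 from Cu1 to C4 and keep an eye on C4-C2. In the reactant form Cu1-H1 is 1.58 Å, at the saddle point 1.61 Å. C4-H1 is 1.64 Å in the transition structure. Cu1-C4 is 2.16 Å in the reactant form and 2.10 Å at the transition state. In the reactant form C4-C2 is 1.36 Å, at the transition state 1.43 Å. No bond lengths are given for the end, as too few were checked.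

With the shape on the board, we turn to the energies. All three points were calculated as singlets. Gas-phase electronic energy is meant, measured from the starting minimum. The path from the reactant form climbs to a saddle point 12.3 kcal/mol above the start. The barrier belongs to one initial conformer. The end lies 11.7 kcal/mol below the start, and from there we face a return barrier of 24.0 kcal/mol. Zero-point energy is not part of the electronic energies, and a hydrogen moves in this step.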